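Read as drawn, `C[B:5](C)[CH2:7][C:8](c1ccccc1F)=[O:2]>>C[B:5](C)[O:2][C:8](c1ccccc1F)=[CH2:7]` has a dimethylboryl group on the methylene carbon C7, the carbonyl carbon C8 next to C7, and an ortho-fluorophenyl group on C8. The step drawn here, read from left to right, is a 1,3-shift of boron from carbon to oxygen in an alpha-boryl ketone.

The reactant is a ketone whose two carbonyl substituents are the aryl group and the boron-bearing methylene group. The boron atom B5 carries three carbon substituents: two methyl groups and C7. C7 carries two hydrogens and has single bonds to B5 and C8. C8 is bonded to C7, to a carbon of the benzene ring and, by a double bond, to O2, which has no other partner. The benzene ring is six-membered, and its fluorine stands on the carbon adjacent to the ring carbon that holds C8. No atom in either structure bears a formal charge. In the reactant, B5 and O2 are not bonded to each other; they stand at the two ends of the chain of three bonds that runs through C7 and C8.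

Four bonds change in the step. B5-O2 forms and B5-C7 breaks. C7-C8 rises to a double bond, and C8-O2 drops to a single bond. The two methyl groups stay on B5, the two hydrogens stay on C7, and the aryl group stays on C8. The product is a boron enolate, with a new boron-oxygen bond and a terminal carbon-carbon double bond.

Barriers from the reactant at its lowest located minimum, in electronic energy, in the gas phase, on geometries optimised at B3LYP-D3(BJ)/def2-SVP. From B3LYP/def2-SVP to B3LYP-D3(BJ)/def2-SVP this step's barrier goes from 10.1 kcal/mol to 11.4 kcal/mol: by +1.3 kcal/mol. The 41 steps of its class computed alike show +0.9 kcal/mol in the median for that change, eight of ten between +0.1 kcal/mol and +1.4 kcal/mol: this step lies inside that span. What to allow for on a next step of this class computed alike: 0.8 kcal/mol around the barrier at B3LYP/def2-SVP with the class's median added, as in eight of ten or more of these steps. For this step the sum is 11.0 kcal/mol and the barrier at B3LYP-D3(BJ)/def2-SVP 11.4 kcal/mol: 0.4 kcal/mol apart, within the allowance; without the median added the miss is 1.3 kcal/mol; this step is itself among the 41 steps counted.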